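How high is the barrier of this step, and how much does the number differ from one level of theory to the next?

Let us start with the ring of atoms in which the bonds change: at the saddle point the reacting atoms form a ring of five, and you can pick them out of the labelled reaction, `Fc1cccc([C:5]#[N+:6][O-:9])c1.C[C:8]#[C:4]Br>>C[c:8]1[c:5](-c2cccc(F)c2)[n:6][o:9][c:4]1Br`. As drawn, from left to right, this step is a 1,3-dipolar cycloaddition of a nitrile oxide to an alkyne. Read the labels slowly. C5, N6 and O9 are the chain of the molecule on the left, with the fluorophenyl ring on C5. C8 and C4 are the two carbons of the triple bond in the molecule on the right, with the methyl group on C8 and the bromine atom on C4. Two bonds form, C5-C8 and O9-C4, and these close the ring of the drawn product.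

The saddle point and the minima on both sides were optimised at B3LYP-D3(BJ)/def2-SVP in gas phase; every other level here is a single point on those structures. That leaves three questions open. What barrier does each level give? What reaction energy goes with each? And how far does each barrier lie from the one at the geometry's own level?

Before any number, one convention: what follows is electronic energy at B3LYP-D3(BJ)/def2-SVP in the gas phase, with each barrier counted from the separated molecules, wherever nothing else is named.

Begin with the reference, which gives a barrier of 14.5 kcal/mol at B3LYP-D3(BJ)/def2-SVP in the gas phase, in electronic energy, above the separated molecules. Keeping the basis set, the single point on the same saddle point yields a barrier of 21.9 kcal/mol at B3LYP/def2-SVP//B3LYP-D3(BJ)/def2-SVP in the gas phase, in electronic energy, above the separated molecules. Two other basis sets come next, and the first of them brings a barrier of 12.4 kcal/mol at B3LYP-D3(BJ)/6-31G(d)//B3LYP-D3(BJ)/def2-SVP in the gas phase, in electronic energy, above the separated molecules. The second brings a barrier of 16.5 kcal/mol at B3LYP-D3(BJ)/def2-TZVP//B3LYP-D3(BJ)/def2-SVP in the gas phase, in electronic energy, above the separated molecules. Two other functionals close the list, one with a barrier of 18.0 kcal/mol at M06-2X/6-31G(d)//B3LYP-D3(BJ)/def2-SVP in the gas phase, in electronic energy, above the separated molecules. The last entry is a barrier of 17.9 kcal/mol at ωB97M-V/def2-TZVP//B3LYP-D3(BJ)/def2-SVP in the gas phase, in electronic energy, above the separated molecules.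

Now the reaction energies, in the same order of levels. For the path from the separated reactants to `Cc1c(-c2cccc(F)c2)noc1Br`, the calculation finds a -80.5 kcal/mol reaction energy at B3LYP-D3(BJ)/def2-SVP in the gas phase, in electronic energy, between the separate, relaxed molecules of the two sides. Next in the list stand a -72.7 kcal/mol reaction energy at B3LYP/def2-SVP//B3LYP-D3(BJ)/def2-SVP in the gas phase, in electronic energy, between the separate, relaxed molecules of the two sides and a -85.0 kcal/mol reaction energy at B3LYP-D3(BJ)/6-31G(d)//B3LYP-D3(BJ)/def2-SVP in the gas phase, in electronic energy, between the separate, relaxed molecules of the two sides. Then comes a -75.5 kcal/mol reaction energy at B3LYP-D3(BJ)/def2-TZVP//B3LYP-D3(BJ)/def2-SVP in the gas phase, in electronic energy, between the separate, relaxed molecules of the two sides. The two other functionals give a -88.1 kcal/mol reaction energy at M06-2X/6-31G(d)//B3LYP-D3(BJ)/def2-SVP in the gas phase, in electronic energy, between the separate, relaxed molecules of the two sides and a -85.3 kcal/mol reaction energy at ωB97M-V/def2-TZVP//B3LYP-D3(BJ)/def2-SVP in the gas phase, in electronic energy, between the separate, relaxed molecules of the two sides.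

That brings us to the third question, taken level by level. For the single point on the same basis set, with B3LYP-D3(BJ)/def2-SVP as the reference, B3LYP/def2-SVP//B3LYP-D3(BJ)/def2-SVP gives a barrier, counted from the separated molecules, that is 7.4 kcal/mol higher, in electronic energy in the gas phase. Turning to the basis sets, with B3LYP-D3(BJ)/def2-SVP as the reference, B3LYP-D3(BJ)/6-31G(d)//B3LYP-D3(BJ)/def2-SVP gives a barrier, counted from the separated molecules, that is 2.1 kcal/mol lower, in electronic energy in the gas phase. Likewise, with B3LYP-D3(BJ)/def2-SVP as the reference, B3LYP-D3(BJ)/def2-TZVP//B3LYP-D3(BJ)/def2-SVP gives a barrier, counted from the separated molecules, that is 2.0 kcal/mol higher, in electronic energy in the gas phase. For the first of the other two functionals, with B3LYP-D3(BJ)/def2-SVP as the reference, M06-2X/6-31G(d)//B3LYP-D3(BJ)/def2-SVP gives a barrier, counted from the separated molecules, that is 3.5 kcal/mol higher, in electronic energy in the gas phase. And for the final name on our list, with B3LYP-D3(BJ)/def2-SVP as the reference, ωB97M-V/def2-TZVP//B3LYP-D3(BJ)/def2-SVP gives a barrier, counted from the separated molecules, that is 3.4 kcal/mol higher, in electronic energy in the gas phase.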